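Question: how high is the barrier of the step `Clc1ccc([CH:9]=[N+:2]=[N-:6])cc1.COC(=O)C[C:3]#[CH:8]>>COC(=O)C[C:3]1=[CH:8][N:6]=[N:2][C@H:9]1c1ccc(Cl)cc1`, and on what does the quoted number depend?

Answer: Two bonds have to be made, C9-C3 and N6-C8. C9 carries the chlorophenyl ring and stands at one end of the chain C9, N2, N6. C3 and C8 are the two carbons of the triple bond: C3 carries the methylene group with the ester group behind it, and C8 carries a hydrogen. No bond is drawn as breaking outright. C9-N2 drops to a single bond, and C3-C8, triple on the left, is drawn double on the right. The two new bonds close a ring of five atoms: C9, C3, C8, N6 and N2.

The step drawn here, read from left to right, is a 1,3-dipolar cycloaddition of a diazo compound to an alkyne.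

This step has one saddle point, yet its barrier can be quoted as several numbers. From which zero is the count made? What becomes of the number when the energies come from another method? And what becomes of it when a continuum medium replaces the gas phase?

A first number needs a convention: here the level is ωB97M-V/def2-TZVP//B3LYP-D3(BJ)/def2-SVP in the gas phase, energies are told in electronic energy and a barrier is measured from the separated molecules, save where something else is named. The calculation gives a 13.6 kcal/mol barrier at ωB97M-V/def2-TZVP//B3LYP-D3(BJ)/def2-SVP in the gas phase, in electronic energy, above the separated molecules.

The separated molecules are one starting point. The two partners also form a complex at the reactant end of the path, and that minimum is a second starting point. The same saddle point then stands at a 21.8 kcal/mol barrier at ωB97M-V/def2-TZVP//B3LYP-D3(BJ)/def2-SVP in the gas phase, in electronic energy, above the complex of the two partners. How far apart do the two zeros lie at the level of the geometries? Counted from the complex of the two partners the barrier in electronic energy at B3LYP-D3(BJ)/def2-SVP in the gas phase is 10.6 kcal/mol higher than counted from the separated molecules. Keep basis-set superposition in mind: with a double-zeta basis, partners that sit close use each other's basis functions, so the complex and the saddle point both come out a few kcal/mol too low relative to the separated molecules.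

Now the count returns to the separated molecules. The geometries stay fixed, and only the method behind the energies changes. Set side by side, the barrier in electronic energy above the separated molecules in the gas phase, always with the saddle point and the minima on both sides as optimised at B3LYP-D3(BJ)/def2-SVP, comes to 8.6 kcal/mol at B3LYP-D3(BJ)/def2-SVP, 16.2 kcal/mol at B3LYP/6-31G(d), 11.5 kcal/mol at M06-2X/6-31G(d), 15.9 kcal/mol at ωB97X-D/def2-TZVP and 13.6 kcal/mol at ωB97M-V/def2-TZVP. Three of these values can also be read as shifts from the level of the geometries. First, in electronic energy in the gas phase, the change from B3LYP-D3(BJ)/def2-SVP to B3LYP/6-31G(d)//B3LYP-D3(BJ)/def2-SVP raises the barrier, counted from the separated molecules, by 7.6 kcal/mol. Second, in electronic energy in the gas phase, the change from B3LYP-D3(BJ)/def2-SVP to M06-2X/6-31G(d)//B3LYP-D3(BJ)/def2-SVP raises the barrier, counted from the separated molecules, by 2.9 kcal/mol. Third, in electronic energy in the gas phase, the change from B3LYP-D3(BJ)/def2-SVP to ωB97X-D/def2-TZVP//B3LYP-D3(BJ)/def2-SVP raises the barrier, counted from the separated molecules, by 7.3 kcal/mol.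

The medium comes last, with two solvents and two continuum models for each. For the first solvent, at B3LYP-D3(BJ)/def2-SVP, in electronic energy, a conductor-like polarizable continuum model of toluene in place of the gas phase raises the barrier, counted from the separated molecules, by 2.5 kcal/mol, and at B3LYP-D3(BJ)/def2-SVP, in electronic energy, the SMD (solvation model based on density) continuum model of toluene in place of the gas phase raises the barrier, counted from the separated molecules, by 2.6 kcal/mol. For the second solvent, at B3LYP-D3(BJ)/def2-SVP, in electronic energy, a conductor-like polarizable continuum model of acetonitrile in place of the gas phase raises the barrier, counted from the separated molecules, by 4.6 kcal/mol, and at B3LYP-D3(BJ)/def2-SVP, in electronic energy, the SMD (solvation model based on density) continuum model of acetonitrile in place of the gas phase raises the barrier, counted from the separated molecules, by 4.5 kcal/mol.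

Where does the step lead? At the end of the path lies the ring of the product, `COC(=O)CC1=CN=N[C@H]1c1ccc(Cl)cc1`. The step has a reaction energy of -43.3 kcal/mol at B3LYP-D3(BJ)/def2-SVP in the gas phase, in electronic energy, between the minima at the two ends of the path. The path has a reaction energy of -48.3 kcal/mol at ωB97M-V/def2-TZVP//B3LYP-D3(BJ)/def2-SVP in the gas phase, in electronic energy, between the minima at the two ends of the path.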